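The structures `C=[CH:4]O.O=[C:3]=[N:2]O>>C=[C:4](O)[C:3](=O)[NH:2]O` place a hydroxyl group and a hydrogen, H4, on C4, and a doubly bonded oxygen on C3, next to N2, which bears a hydroxyl group. Sorted by what happens to the bonds, this step stands with steps that start from two molecules, from a public data set, recomputed alike, in which likewise a carbon-carbon bond forms, a hydrogen-nitrogen bond forms, a carbon-hydrogen bond breaks and a carbon-nitrogen double bond becomes a single bond. In the steps of one class the same bonds change and the same ones share an atom; the members have at most 10 non-hydrogen atoms. One molecule is ethenol, `C=[CH:4]O`, in which C4 is the substituted end of the carbon-carbon double bond and a methylene end stands at the other. The other molecule is hydroxy isocyanate, `O=[C:3]=[N:2]O`, a chain of four heavy atoms in which C3 is doubly bonded on both sides. C4 and C3 each carry one oxygen as drawn. Neither C3 nor N2 bears a hydrogen. The new C3-C4 bond joins the two molecules into a chain of three carbon atoms. C4-H4 breaks, and H4 ends on nitrogen in the new N2-H4 bond. N2-C3 drops to a single bond. At the saddle point the reacting atoms C3, C4, H4 and N2 form a ring of four atoms. The product, `C=[C:4](O)[C:3](=O)[NH:2]O`, is a hydroxamic acid: C3 is now an amide carbonyl carbon bonded to C4 and N2, C4 bears C3 in place of H4, and N2 bears the former H4 beside its hydroxyl group. On geometries from B3LYP-D3(BJ)/def2-SVP throughout: electronic energies in the gas phase, with barriers from the separated molecules. This step's barrier reads 43.8 kcal/mol at B3LYP-D3(BJ)/def2-SVP and 48.9 kcal/mol at ωB97M-V/def2-TZVP, a move by +5.1 kcal/mol. Of its class 76 steps are computed alike: for them that move has a median of +3.7 kcal/mol, and eight of ten lie between +1.5 kcal/mol and +6.8 kcal/mol: this step lies inside that span. What carries over to a next step computed alike is the barrier at B3LYP-D3(BJ)/def2-SVP plus the class's median, with an allowance of 3.1 kcal/mol, as an estimate of the barrier at ωB97M-V/def2-TZVP: in the class itself that held for eight of ten or more of the steps. This step's own barriers, 43.8 kcal/mol at B3LYP-D3(BJ)/def2-SVP and 48.9 kcal/mol at ωB97M-V/def2-TZVP, differ by 5.1 kcal/mol; adding the median gives 47.5 kcal/mol and leaves 1.4 kcal/mol: within the allowance. The 76 steps counted include this step.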